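Take `[H]/N=[CH:8]\[C:2](N)=[C:4](\C)[CH:6]=O>>C[C:4]#[C:2]N.[H]/N=[CH:8]\[CH:6]=O`: what has to be made and what has to be broken? C6-C8 has to be made, and C2-C8 and C4-C6 have to be broken. Sorted by what happens to the bonds, this step stands with steps that start from one molecule, from a public data set, recomputed at one level, in which likewise a carbon-carbon bond forms, two carbon-carbon bonds break and a carbon-carbon double bond becomes a triple bond. Of a structure only the changing bonds, and which of them have an atom in common, decide on membership; 10 non-hydrogen atoms is the largest member's size. What do you have on the left of the arrow? One open chain of four carbons, running C8, C2, C4, C6. C8 is the carbon of an imine whose nitrogen carries a hydrogen, and it has one hydrogen of its own. C2 bears an amino group and C4 bears a methyl group, with the double bond C2-C4 between them. C6 is the carbon of an aldehyde group, with its oxygen and one hydrogen. Where do C8 and C6 stand to each other? They are the two ends of that chain, with no bond between them in the reactant. At the saddle point C2, C4, C6 and C8 are the reacting atoms, and they form a ring of four atoms. What do you get on the right of the arrow? Two molecules. In one, C2-C4 is a triple bond, with the amino group on C2 and the methyl group on C4. In the other, the new bond C6-C8 joins the imine carbon directly to the aldehyde carbon. In this class one molecule passes through the saddle point; its barriers here are measured from the minimum at the reactant end of the path, at B3LYP-D3(BJ)/def2-SVP, gas phase, on that level's own geometries and harmonic frequencies. No vibration is ever at rest; what all of them keep at absolute zero is the zero-point energy, and its change enters the barrier. -3.6 kcal/mol: that is the correction of this step, whose barrier is 95.4 kcal/mol in electronic energy and 91.8 kcal/mol with zero-point energy. Among 52 steps of this class the correction runs from -3.9 kcal/mol to -2.8 kcal/mol in four cases of five, with -3.4 kcal/mol as its median; the step told here lies inside that range. The rule to carry over: electronic barrier less 3.4 kcal/mol gives the barrier with zero-point energy, within 0.6 kcal/mol for at least four in five counted steps. On this step the rule predicts 92.0 kcal/mol, the calculation finds 91.8 kcal/mol, 0.2 kcal/mol away, inside the margin.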